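How close must the radical carbon of this aryl ring come to the terminal carbon of the allyl group at the saddle point, and what does that approach cost? The step as drawn is `[CH:3](=[CH2:7])CN(c1cc(cc(Cc2ccccc2)[c:8]1)N)C(=O)c1ccccc1>>c1(ccccc1)C(N1C[CH:3][CH2:7][c:8]2c1cc(cc2Cc1ccccc1)N)=O`. The drawing shows an attack of an aryl radical on an allyl group that makes a six-membered ring. In the reactant, C8 carries no hydrogen and bears the unpaired electron; one ring neighbour bears the benzyl group, the other the amide nitrogen, which also holds the benzoyl group and the allyl group. The amino group stands para to C8. One bond forms, C7-C8, and no bond breaks as drawn. C7-C3, a double bond in the reactant, drops to a single bond, and the unpaired electron of the product stands on C3.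

What length does the forming bond have at the transition state? The new bond appears with a C7-C8 separation of 2.35 Å at the transition state, and the finished bond with C7-C8 at 1.51 Å at the path's product end. Has the double bond lengthened at the transition state? The alkene bond appears with a C7-C3 distance of 1.32 Å at the start of the path and C7-C3 measuring 1.34 Å at the transition state. The product structure has a C7-C3 length of 1.49 Å at the path's product end.

What, then, is the energy cost? The measure is gas-phase free energy (low modes after Grimme, at 298 K and 1 atm), from the starting minimum. The energies and geometries rest on a neural network potential, OrbMol v2. The climb to the transition state comes out as a barrier of 4.6 kcal/mol. The step as a whole has a reaction energy of -38.4 kcal/mol, from one end of the path to the other. The path was traced from a single initial conformer. The potential was fitted to ωB97M-V in def2-TZVPD.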